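`CC(C)[N:2]=[N+:6]=[N-:4].C[C:9]1=[CH:7]C1>>CC(C)[N:2]1[N:6]=[N:4][C@@:9]2(C)C[C@@H:7]12`

`N#CC[N:2]=[N+:6]=[N-:4].C[C:9]1=[CH:7]C1>>C[C@:9]12C[C@H:7]1[N:2](CC#N)[N:6]=[N:4]2`

The two reactions shown share their class: either one, taken from left to right as drawn, is a 1,3-dipolar cycloaddition of an azide to an alkene.

The single change between the two reactions is the group on N2: an isopropyl group in the isopropyl member, a cyanomethyl group in the cyanomethyl member. On the left-hand side of each member stand two separate molecules: an azide with the nitrogen chain N2, N6, N4, and methylcyclopropene, a three-membered carbon ring whose double bond joins C7 and C9, with the methyl group on C9. On the right-hand side stands one molecule, in which a five-membered ring of N2, N6, N4, C9 and C7 shares the C7-C9 bond with the three-membered ring. In both members, N2-C7 forms and N4-C9 forms. C7-C9 drops to a single bond, and N2-N6 drops to a single bond. The formal charges on N6 and N4 of the left-hand side are gone on the right-hand side. The changed group sits directly on N2, an atom whose bonds change: at the end of the azide chain on the left-hand side, and on the ring nitrogen bonded to C7 and N6 on the right-hand side. In the isopropyl member, the central carbon of the group is bonded to N2. In the cyanomethyl member, a methylene carbon is bonded to N2, and the cyano group stands on that methylene carbon.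

One definition serves both members: right-hand side less left-hand side, taken between the separate, relaxed molecules of the two sides; lower means more negative or less positive, and a lower member is named only where the two differ by more than 1.0 kcal/mol; only the level changes; the reaction energies stay electronic and in the gas phase; the four numbers rest on the structures optimised at B3LYP-D3(BJ)/def2-SVP.

The reaction energies at B3LYP-D3(BJ)/def2-SVP are -51.7 kcal/mol (the isopropyl member) and -54.8 kcal/mol (the cyanomethyl member); the two differ by 3.1 kcal/mol, with the cyanomethyl member the lower.

The isopropyl member's reaction energy at ωB97M-V/def2-TZVP amounts to -54.4 kcal/mol, the cyanomethyl member's to -57.4 kcal/mol: a difference of 3.0 kcal/mol, and the cyanomethyl member lies lower.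

Subtracting the isopropyl member's reaction energy from the cyanomethyl member's gives the energy of a formal exchange: the cyanomethyl member's reaction forwards, the isopropyl member's backwards.

On going from B3LYP-D3(BJ)/def2-SVP to ωB97M-V/def2-TZVP the reaction energy of the isopropyl member shifts by -2.7 kcal/mol, the one of the cyanomethyl member by -2.6 kcal/mol; the difference was -3.1 kcal/mol and becomes -3.0 kcal/mol: a change of 0.1 kcal/mol.

Within the class (490 counted pairs from 505 reactions), a pair's difference changes by a median of 0.4 kcal/mol, against 2.9 kcal/mol for a reaction energy alone, both as sizes; in eight pairs out of ten the change is 0.9 kcal/mol or less; a lower member is named at B3LYP-D3(BJ)/def2-SVP in 350 pairs; at ωB97M-V/def2-TZVP that member stays lower in 297, gives way in 3, and the call is too close in 50; this pair was itself counted.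

In the case of one more pair from this class, carry the difference at B3LYP-D3(BJ)/def2-SVP over unchanged; eight times out of ten the difference at ωB97M-V/def2-TZVP lies within 0.9 kcal/mol of that; in 297 of the 350 ranked pairs the lower member stays the same; for a single reaction energy the median shift is 2.9 kcal/mol, two times the difference's 0.4 kcal/mol or more; what is measured is the change of level, not the error of either level.

In this pair the difference changes by 0.1 kcal/mol, within the rule's 0.9 kcal/mol; the cyanomethyl member stays the lower member, at B3LYP-D3(BJ)/def2-SVP and at ωB97M-V/def2-TZVP.

How often such an estimate holds was counted on some computed cases of the class; for further cases it may hold less often.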